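`CC[C:2]1=[CH:1][C@@:3](C)([C:8](C)=O)[CH:6]=[CH:7]1`

In the reactant, C3 is a quaternary ring carbon that carries a methyl group and an acetyl group, whose carbonyl carbon is C8. Its ring neighbours C1 and C6 each bear one hydrogen, C7 also bears one hydrogen, and C2 bears the ethyl group. As drawn, the step is `CC[C:2]1=[CH:1][C@@:3](C)([C:8](C)=O)[CH:6]=[CH:7]1>>CC[C:2]1=[CH:7][C@H:6]([C:8](C)=O)[C:3](C)=[CH:1]1`. The step drawn here, read from left to right, is a [1,5]-sigmatropic shift of an acyl group around a cyclopentadiene ring. C8-C6 forms and C8-C3 breaks. In the ring, C3-C1 and C7-C2 each rise to a double bond, while C6-C7 and C2-C1 each drop to a single bond. In the product, C6 carries a hydrogen and the acetyl group, and C3 keeps only its methyl group.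

The forecaster reasoned that the carbonyl group could interact with the ring in the transition state. It reasoned that the migrating carbon would still have to stretch a strong carbon-carbon bond before the new one forms. The forecaster expected that cost to govern the barrier. For the balance between the two isomers, the forecaster reasoned that conjugation terms should cancel. It reasoned that a second trisubstituted alkene and a tertiary carbon in place of the quaternary one should make the product the more stable isomer.

Throughout, the level is ωB97M-V/def2-TZVP//B3LYP-D3(BJ)/def2-SVP in the gas phase, the energies are given in electronic energy and a barrier is counted from the reactant at its lowest located minimum, unless something else is named. For this saddle point the calculation gives a barrier that comes to 29.9 kcal/mol above the reactant at its lowest located minimum, in electronic energy at ωB97M-V/def2-TZVP//B3LYP-D3(BJ)/def2-SVP in the gas phase. The blind forecast of 30.0 kcal/mol for the barrier in electronic energy above the reactant at its lowest located minimum at ωB97M-V/def2-TZVP//B3LYP-D3(BJ)/def2-SVP in the gas phase came out 0.1 kcal/mol too high, which counts as a hit.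

The bare electronic energy is only the first of several ways to state this climb. Zero-point energy is the vibrational energy that a molecule retains even in its lowest vibrational state. With that term included, the step has a barrier that comes to 28.6 kcal/mol above the reactant at its lowest located minimum, in electronic energy with zero-point energy at ωB97M-V/def2-TZVP//B3LYP-D3(BJ)/def2-SVP in the gas phase. Enthalpy brings a barrier that comes to 28.5 kcal/mol above the reactant at its lowest located minimum, in enthalpy at ωB97M-V/def2-TZVP//B3LYP-D3(BJ)/def2-SVP in the gas phase. The next kind of energy gives a barrier that comes to 28.7 kcal/mol above the reactant at its lowest located minimum, in free energy (harmonic, 1 atm) at ωB97M-V/def2-TZVP//B3LYP-D3(BJ)/def2-SVP in the gas phase. A separate treatment of the low modes yields a barrier that comes to 28.6 kcal/mol above the reactant at its lowest located minimum, in free energy (low modes after Grimme, 1 atm) at ωB97M-V/def2-TZVP//B3LYP-D3(BJ)/def2-SVP in the gas phase. Changing the standard state gives a barrier that comes to 28.7 kcal/mol above the reactant at its lowest located minimum, in free energy (harmonic, 1 M) at ωB97M-V/def2-TZVP//B3LYP-D3(BJ)/def2-SVP in the gas phase. The same change with the low modes so treated gives a barrier that comes to 28.6 kcal/mol above the reactant at its lowest located minimum, in free energy (low modes after Grimme, 1 M) at ωB97M-V/def2-TZVP//B3LYP-D3(BJ)/def2-SVP in the gas phase.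

The count also depends on where it starts, and the minimum at the reactant end of the path is a starting point of its own. Counted from there, the step shows a barrier that comes to 26.5 kcal/mol above the minimum at the reactant end of the path, in electronic energy at ωB97M-V/def2-TZVP//B3LYP-D3(BJ)/def2-SVP in the gas phase.

The path ends with a reaction energy of -1.8 kcal/mol between the minima at the two ends of the path, in electronic energy at ωB97M-V/def2-TZVP//B3LYP-D3(BJ)/def2-SVP in the gas phase. The same path has a reaction energy of -3.0 kcal/mol between the minima at the two ends of the path, in electronic energy at B3LYP-D3(BJ)/def2-SVP in the gas phase. The two isomers show a reaction energy of -2.6 kcal/mol between the reactant and the product, each at its lowest located minimum, in electronic energy at ωB97M-V/def2-TZVP//B3LYP-D3(BJ)/def2-SVP in the gas phase. The blind forecast of -4.0 kcal/mol for the reaction energy in electronic energy between the reactant and the product, each at its lowest located minimum at ωB97M-V/def2-TZVP//B3LYP-D3(BJ)/def2-SVP in the gas phase came out 1.4 kcal/mol too low, which counts as a hit.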